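The forecaster thought first of the acyl group on the triple bond in this reaction: `O=C(Nc1sc2cc(C([C:2]#[CH:5])=O)ccc2n1)NCc1ccc(OC)cc1.C1C(CCCC1)[N:3]=[N+:9]=[N-:8]>>[n:3]1([c:2]([cH:5][n:8][n:9]1)C(c1cc2c(cc1)nc(NC(NCc1ccc(cc1)OC)=O)s2)=O)C1CCCCC1`. This is a cycloaddition of an azide to a terminal alkyne that gives the 1,5-triazole. The forecaster was given the drawings, the bonds that change, the method and what was asked, but no number. In the drawing, C2 carries the ketone and C5 carries the alkyne hydrogen, while N3 carries the cyclohexyl ring and N8 is the terminal azide nitrogen. C5-N8 forms and C2-N3 forms. Two questions need answers: how large is the barrier, and how long are these two contacts at the saddle point?

The forecaster reasoned that the acyl group would lower the acceptor orbital of the alkyne and polarise the triple bond. It reasoned that C5 should then be the electrophilic end. The forecaster argued that bending both partners would be the main cost of the barrier, and that the conjugated ketone should reduce that cost. What might push the other way? The forecaster argued that the barrier would be counted from a bound pair, and that the large substrate could hold the azide through weak attractions. That hold should add to the apparent barrier in the gas phase. In the forecaster's view the cyclohexyl group beside the acyl group would add a small cost. From these the forecaster inferred one figure for the barrier. The forecaster reasoned that C5 should bond more strongly at the saddle point, so C5-N8 should be the shorter contact. The C2-N3 contact should be the longer one because C2 would be the less electrophilic carbon and N3 would carry the secondary alkyl group beside the acyl group.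

Before any energy can be weighed, its basis has to be known. The origin of structures and energies is the neural network potential OrbMol v2. The potential imitates ωB97M-V with def2-TZVPD. A small network trained on similar steps at the potential's target DFT level corrected geometries and energies alike. Barriers count from the complex of the two partners, in gas-phase electronic energy.

What is the barrier, then? The calculation gives a barrier of 23.1 kcal/mol. The blind forecast of 21.0 kcal/mol for the barrier came out 2.1 kcal/mol too low. And the step as a whole? It comes with an energy change of -68.1 kcal/mol from one end of the path to the other. The barrier counts from a single conformer and arrangement of the partners, and a lower one may exist.

The bonds are the next thing to examine, and the terms need defining. Bond orders (Wiberg) and charges are those of GFN2-xTB. What does the transition state show for the two contacts that become bonds? It has C5-N8 with a bond order of 0.31 at the transition state and C2-N3 with a bond order of 0.23. And the multiple bonds of the two partners? The same structure has C5-C2 with a bond order of 2.52 and N9-N8 with a bond order of 2.03.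

A length needs a reference. What do the new bonds measure in the product? The optimised structure shows C5-N8 measuring 1.35 Å in the path's last minimum and C2-N3 measuring 1.36 Å at the path's end.

Now the contacts at the saddle point, one at a time. The terminal carbon and the terminal nitrogen stand apart there, with a C5-N8 length of 2.08 Å in the transition state. The forecast of 2.00 Å for C5-N8 ended up 0.08 Å too short. What of the other contact? Here the geometry has C2-N3 of length 2.15 Å in the transition structure. The forecast of 2.30 Å for C2-N3 ended up 0.15 Å too long.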